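The bonds to be made and broken stand at the labelled atoms of the reaction `COC(=O)c1ccc(-c2ccc(-[c:5]3[n:6][s:2][c:8](=O)[o:7]3)o2)cc1>>COC(=O)c1ccc(-c2ccc([C:5]#[N+:6][S-:2])o2)cc1.O=[C:8]=[O:7]`. The step drawn here, read from left to right, is a loss of carbon dioxide from a 1,3,4-oxathiazol-2-one to a nitrile sulfide. Two bonds break, C5-O7 and S2-C8, and no bond forms between atoms that are apart in the reactant. The reactant holds a five-membered ring of C5, N6, S2, C8 and O7, in which C5 is drawn double to N6, N6 is drawn single to S2, and C8 carries an exocyclic carbonyl oxygen. C5 is bonded to N6, to O7 and to a carbon of a furan ring. The furan is linked, through its other carbon next to the furan oxygen, to a benzene ring, and that benzene ring carries a methyl ester group para to the furan. The neighbours of C8 are S2, O7 and the carbonyl oxygen, with no carbon substituent among them. S2 bears no substituent and has N6 and C8 as its two neighbours. The reactant carries no formal charges. The product side consists of two molecules. One is the nitrile sulfide, an open chain of C5, N6 and S2 attached through C5 to the furan ring. In this chain C5-N6 is drawn as a triple bond, N6 carries a formal positive charge, and S2, bonded to N6 alone, carries a formal negative charge. The other molecule is carbon dioxide, with C8 double-bonded to O7 and to the carbonyl oxygen. All energies are electronic energies in the gas phase; each reaction energy is taken between the separate, relaxed molecules of the two sides; the two levels differ in how the energy is computed, not in the structures: the geometries are those of B3LYP-D3(BJ)/def2-SVP. This step's reaction energy is 8.7 kcal/mol at B3LYP/def2-SVP and 13.2 kcal/mol at B3LYP-D3(BJ)/def2-SVP; that is a shift of +4.5 kcal/mol. Within the class, over 261 counted steps, the shift has a median of +4.8 kcal/mol, eight of ten from +4.5 kcal/mol to +5.3 kcal/mol; this step, one of those counted, lies at the lower end of that span. As to a further step of the class, the class's rule gives that step's reaction energy at B3LYP-D3(BJ)/def2-SVP as the one at B3LYP/def2-SVP plus 4.8 kcal/mol, with a margin of 0.5 kcal/mol, that span's farthest reach from its median; what the margin covers is the shift's spread among the counted steps, not the error of either level. Applied to this step, the rule turns 8.7 kcal/mol into 13.5 kcal/mol (plus 4.8 kcal/mol); the value computed at B3LYP-D3(BJ)/def2-SVP is 13.2 kcal/mol, 0.3 kcal/mol away, inside the margin.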